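`N#Cc1ccc([N:2]=[N+:7]=[N-:8])cc1.O=[N+]([O-])[CH:6]=[CH2:1]`

What does it do to the azide addition when the group on C6 is a nitro group in place of a cyanomethyl group?

Start with the groups as drawn, in `N#Cc1ccc([N:2]=[N+:7]=[N-:8])cc1.O=[N+]([O-])[CH:6]=[CH2:1]>>N#Cc1ccc([N:2]2[N:7]=[N:8][CH2:1][C@@H:6]2[N+](=O)[O-])cc1` for the nitro member and in `N#Cc1ccc([N:2]=[N+:7]=[N-:8])cc1.N#CC[CH:6]=[CH2:1]>>N#CC[C@@H:6]1[N:2](c2ccc(C#N)cc2)[N:7]=[N:8][CH2:1]1` for the cyanomethyl member. The azide is the same in both: N2 carries a para-cyanophenyl ring, N7 stands in the middle and N8 at the end of the chain. The alkene has a methylene end at C1 in both members. C6 is the other alkene carbon, and it bears the group that varies. In the nitro member the nitrogen of the nitro group is bonded directly to C6. In the cyanomethyl member a methylene stands between C6 and the cyano group. Two bonds form, N2-C6 and N8-C1, and they close a five-membered ring of N2, N7, N8, C1 and C6. The change therefore sits on an atom that gains a bond.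

What might one say from the structures alone? The forecaster reasoned that the nitro group would strongly pull down the alkene's empty orbital through conjugation with the double bond. The forecaster expected the cyano group of the other member to act only weakly and inductively across its methylene. That alkene should behave much like an unactivated terminal olefin. The forecaster concluded that the nitro member would have the lower barrier, and that the gap between the two would be marked.

The level is ωB97M-V/def2-TZVP//B3LYP-D3(BJ)/def2-SVP in the gas phase, the energies are given in electronic energy and a barrier is counted from the separated molecules, unless something else is named. On the ranking of the two members, the blind forecast that the nitro member would have the lower barrier holds: the barrier in electronic energy above the separated molecules at ωB97M-V/def2-TZVP//B3LYP-D3(BJ)/def2-SVP in the gas phase for the cyanomethyl member, 18.4 kcal/mol, is higher than that for the nitro member, 17.1 kcal/mol. The blind forecast of 5.0 kcal/mol for the gap by which the nitro member would lie below the other, both barriers taken in electronic energy above the separated molecules at ωB97M-V/def2-TZVP//B3LYP-D3(BJ)/def2-SVP in the gas phase, came out 3.7 kcal/mol too large. In the calculation, the barrier in electronic energy above the separated molecules at ωB97M-V/def2-TZVP//B3LYP-D3(BJ)/def2-SVP in the gas phase of the nitro member lies 1.3 kcal/mol below that of the cyanomethyl member. A second pair of barriers stands beside these: the barrier in electronic energy above the separated molecules at B3LYP-D3(BJ)/def2-SVP in the gas phase for the cyanomethyl member, 12.0 kcal/mol, is higher than that for the nitro member, 10.7 kcal/mol.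

Now look at the two transition states, one bond at a time. The varied group stands on C6. The bond to ask about next is N2-C6. To read the comparison that comes now, note that by bond order is meant the Wiberg bond order in the IAO basis, at B3LYP-D3(BJ)/def2-SVP. The two members are about the same in the N2-C6 distance and the mean share of their change in bond order that the two forming bonds have made, all at the transition state.

The other forming bond is N8-C1, at the methylene end. Here N8-C1 at the transition state of the nitro member, 1.98 Å, is shorter than that bond at the transition state of the cyanomethyl member, 2.06 Å. Each structure also lets you set its two forming bonds side by side: N8-C1 at the transition state of the nitro member, 1.98 Å, is shorter than N2-C6, 2.17 Å, and N8-C1 at the transition state of the cyanomethyl member, 2.06 Å, is shorter than N2-C6, 2.18 Å.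

How evenly do the two bonds change? The synchronicity at the transition state of the nitro member, 0.79, is smaller than that at the transition state of the cyanomethyl member, 0.88. As for the position along the path, the transition state is early in both members.

And where does each step end? The reaction energy in electronic energy between the separate, relaxed molecules of the two sides at ωB97M-V/def2-TZVP//B3LYP-D3(BJ)/def2-SVP in the gas phase for the cyanomethyl member, -30.8 kcal/mol, and that for the nitro member, -31.7 kcal/mol, are about the same.

Does the barrier go along with the N8-C1 distance at the transition state in this pair?

In this pair the lower barrier in electronic energy above the separated molecules at ωB97M-V/def2-TZVP//B3LYP-D3(BJ)/def2-SVP in the gas phase goes with the shorter N8-C1 distance at the transition state.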